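Which bonds have to be made, and which have to change, in `Clc1ccc([C:8]#[N+:4][S-:6])cc1.CO[CH:3]=[CH2:7]>>CO[C@H:3]1[C:8](c2ccc(Cl)cc2)=[N:4][S:6][CH2:7]1`? The step drawn here, read from left to right, is a 1,3-dipolar cycloaddition of a nitrile sulfide to an alkene.

Read the left side. The first molecule, `Clc1ccc([C:8]#[N+:4][S-:6])cc1`, holds a chain of three atoms: C8, N4 and S6. C8 is joined to N4 by a triple bond, N4 carries a formal positive charge, and S6, bonded to N4 alone, carries a formal negative charge. What else sits on C8? A phenyl ring, with a chlorine atom para to C8. The second molecule, `CO[CH:3]=[CH2:7]`, has a double bond between C3 and C7. C3 carries a methoxy group and one hydrogen, and C7 is a methylene end with two hydrogens.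

Which atom goes to which? Read the labels. C8-C3 forms, joining the aryl-bearing carbon of the nitrile sulfide to the methoxy-bearing carbon of the alkene. S6-C7 forms, joining the sulfur to the methylene end. That makes two new bonds. And the bonds already there? C3-C7 drops to a single bond, and C8-N4, triple on the left, is drawn double on the right. Does anything break outright? No bond does.

Now the right side, `CO[C@H:3]1[C:8](c2ccc(Cl)cc2)=[N:4][S:6][CH2:7]1`. What is new is a five-membered ring of C3, C8, N4, S6 and C7, with sulfur bonded to nitrogen. C3 now bears the methoxy group and one hydrogen and is drawn as a stereocentre, C8 bears the aryl ring, and the formal charges on N4 and S6 are gone.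

Both barriers are electronic energies in the gas phase, counted from the separated molecules, on geometries from B3LYP-D3(BJ)/def2-SVP. From B3LYP-D3(BJ)/def2-SVP to ωB97M-V/def2-TZVP this step's barrier goes from 7.8 kcal/mol to 12.8 kcal/mol: by +5.0 kcal/mol. Eight of ten of the 453 steps of its class computed alike show a move between +4.1 kcal/mol and +6.2 kcal/mol, with a median of +5.1 kcal/mol: this step lies inside that span. In eight of ten or more of these steps the class's median, added to the barrier at B3LYP-D3(BJ)/def2-SVP, gave the barrier at ωB97M-V/def2-TZVP to within 1.1 kcal/mol: on a next step of the class computed alike allow for that much. This step's own sum, 12.9 kcal/mol, misses its barrier at ωB97M-V/def2-TZVP by 0.1 kcal/mol: within the allowance.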